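Note to self, start with the drawing, `N/[C:5](O[CH:2]=[O:1])=[CH:7]\O>>N[C@:5]12O[C@H:2]1[O:1][C@@H:7]2O`: C5 carries an amino group and an ester oxygen, C7 beside it carries a hydroxyl group and a hydrogen, and C2 is the formyl carbon at the other end of that ester oxygen. Sorted by what happens to the bonds, this step stands with steps that start from one molecule, from a public data set, recomputed at one level, in which likewise a carbon-carbon bond forms, a carbon-oxygen bond forms, a carbon-carbon double bond becomes a single bond and a carbon-oxygen double bond becomes a single bond. The class takes in which changing bonds share an atom and leaves out all else in a structure; in size the members go up to 9 non-hydrogen atoms.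

Back to this molecule. The reactant is an open-chain enol formate, with a double bond between C5 and C7 and another between C2 and O1. The amino and hydroxyl groups are drawn cis across C5-C7, and the ester oxygen links C5 to C2. Four bonds change: C5-C2 forms, C7-O1 forms, C5-C7 drops to a single bond and C2-O1 drops to a single bond. The product has two new rings sharing the C5-C2 bond: a three-membered ring of C5, C2 and the former ester oxygen, and a four-membered ring of C5, C2, O1 and C7. C5 now bears the amino group, that oxygen, C2 and C7; C2 bears a hydrogen, that oxygen, C5 and O1; C7 bears a hydrogen, the hydroxyl group, O1 and C5. As drawn, C5, C2 and C7 are stereocentres.

In this class one molecule passes through the saddle point; level, geometries and harmonic frequencies: B3LYP-D3(BJ)/def2-SVP, gas phase; both barriers count from the minimum at the reactant end of the path. The energy that vibrations keep at absolute zero, the zero-point energy, differs between starting point and saddle point: that difference is added to the electronic barrier. This step's barrier goes from 69.1 kcal/mol in electronic energy to 67.8 kcal/mol with zero-point energy: by -1.3 kcal/mol. In the 107 steps counted for this class the median correction is -1.6 kcal/mol, four in five from -2.5 kcal/mol to -1.0 kcal/mol; this step's correction lies inside that range. With only the electronic barrier of a further step in hand: take off 1.6 kcal/mol, keep 0.9 kcal/mol as margin; at least four of five counted steps lay inside. What the median correction gives here, 67.5 kcal/mol, misses the computed 67.8 kcal/mol by 0.3 kcal/mol: inside the margin.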